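How close can someone come to this transition state with nothing in hand but the drawn structures?

Begin with what the forecaster could see, and what not. It had the structures, the bonds that change, the level, the medium and the question, and it had no number from the calculation. The step as drawn is `CC(=O)N(C)[C:3]1=[CH:10][CH:6]=[C:8](C)[CH2:1][S:2](=O)(=O)[CH2:4]1>>CC(=O)N(C)[C:3](/[CH:10]=[CH:6]\[C:8](C)=[CH2:1])=[CH2:4].O=[S:2]=O`. As drawn, from left to right, this step is a cheletropic loss of sulfur dioxide from a 2,7-dihydrothiepine 1,1-dioxide to a hexa-1,3,5-triene whose middle double bond is cis along the chain.

Read the left side of that scheme with care. It is a ring of seven atoms. S2 carries its two oxygens and stands between the methylene carbons C1 and C4, and the diene C3, C10, C6, C8 closes the rest of the ring. C3 bears a nitrogen with a methyl group and an acetyl group, and C8 bears a methyl group. Two bonds break, C1-S2 and C4-S2. On the right side, C1-C8, C3-C4 and C6-C10 each rise to a double bond, while C8-C6 and C10-C3 each drop to a single bond.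

The forecaster reasoned that the nitrogen lone pair would push electron density into the double bond between C3 and C10. It expected any partial radical or cationic character on C4 to be allylic through C3 and, probably mistakenly, to be stabilised by the nitrogen, which sits on the middle carbon of that allyl unit and so can give little help by resonance. On that premise, it judged the methyl group on C8 to offer weaker stabilisation on the C1 side. The forecaster therefore expected C4-S2 to be the longer of the two bonds at the transition state, and C1-S2 should lag behind it. The forecaster expected a puckered ring and a highly conjugated product to give a lower barrier than a five-membered cyclic sulfone would have. It expected the transition state to be central, roughly midway in geometric progress.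

Now to the calculated structures. The reactant has C1-S2 measuring 1.84 Å at the reactant end of the path and C4-S2 measuring 1.85 Å. The optimised transition state has C1-S2 measuring 2.49 Å at the transition state, and the forecast of 2.28 Å for C1-S2 came out 0.21 Å too short. The other carbon-sulfur bond appears as C4-S2 measuring 2.06 Å, and the forecast of 2.48 Å for C4-S2 came out 0.42 Å too long.

Turning to the bonds themselves, bond orders are Wiberg bond orders in the IAO basis and charges are IAO charges, at B3LYP-D3(BJ)/def2-SVP. The breaking pair shows C1-S2 with a bond order of 0.22 at the transition state and C4-S2 with a bond order of 0.49. Along the carbon chain the computed structure has C1-C8 with a bond order of 1.52, C6-C10 with a bond order of 1.50 and C3-C4 with a bond order of 1.25. Beside them stand C8-C6 with a bond order of 1.30 and C10-C3 with a bond order of 1.32. C1-S2 has covered 71% of the way to its product bond order, while C4-S2 has covered 37% of the way to its product bond order. At the transition state, C1-S2 is further along than C4-S2, and along the path C1-S2 changes before C4-S2. On average the two breaking bonds stand at 54% of their change in bond order at the transition state, with a synchronicity of 0.68 at the transition state. Along the path the bonds change in one stage. The blind forecast that the transition state would be central holds: the transition state is central.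

That leaves the energy of the step. Here energies are given in electronic energy at ωB97M-V/def2-TZVP//B3LYP-D3(BJ)/def2-SVP in the gas phase, unless something else is named, and a barrier is counted from the reactant at its lowest located minimum. Between the two sides the calculation places a reaction energy of 26.8 kcal/mol in electronic energy between the separate, relaxed molecules of the two sides at ωB97M-V/def2-TZVP//B3LYP-D3(BJ)/def2-SVP in the gas phase. How high is the climb on the way there? The step needs a barrier in electronic energy above the reactant at its lowest located minimum at ωB97M-V/def2-TZVP//B3LYP-D3(BJ)/def2-SVP in the gas phase that comes to 35.3 kcal/mol. The blind forecast of 29.0 kcal/mol for the barrier in electronic energy above the reactant at its lowest located minimum at ωB97M-V/def2-TZVP//B3LYP-D3(BJ)/def2-SVP in the gas phase came out 6.3 kcal/mol too low.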